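Student: How close can one get to the barrier and the transition-state geometry of this step from the drawn structures alone?

A good case to test that on, so let us begin with what the forecaster had in hand. It saw the structures, the list of bonds that change, and the method that was to be used. It saw no energy, no length and no bond order. The whole step is `C=[C-:7][NH+:9]=[C:6](C)C.[H]/N=[CH:2]\N>>[H]/N=[C:2](\N)[C:6](C)(C)[NH:9][CH:7]=C`. To name the molecules, partner A is `C=[C-:7][NH+:9]=[C:6](C)C`, which bears C6, C7 and N9, and partner B is `[H]/N=[CH:2]\N`, which bears C2 and H2. As drawn, C7 carries a formal negative charge and N9 a formal positive one, C6 bears two methyl groups, and C2 sits between two nitrogen atoms. C7-H2 forms, C6-C2 forms, and C2-H2 breaks.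

Now the reasoning. The forecaster pictured H2 leaving as a proton toward the negatively charged C7. It reasoned that the electron pair left on C2 would be handed to C6. The forecaster thought the cyclic array of moving atoms cramped, and it thought the bond from C2 to H2 not acidic by nature. Both features should push the barrier up, in the forecaster's view. The forecaster argued that a high-energy starting ylide and a neutral product would pull the barrier down again. For the geometry, the forecaster judged C7 strongly basic, so the new bond to H2 should already be largely made at the saddle point. The carbon-carbon bond was expected to stay long, since the forecaster thought the pair on C2 would become free only as the hydrogen departs. The two methyl groups on C6 should also keep C2 at a distance, the forecaster reasoned. On position, the forecaster argued that the large driving force would speak for an early saddle point. It reasoned that the need for proton transfer ahead of carbon-carbon bonding would offset this, so it concluded that the transition state would be central.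

Then the calculation, starting with geometry. The optimised saddle point has C7-H2 measuring 1.52 Å at the transition state, and the forecast of 1.40 Å for C7-H2 is 0.12 Å shorter than the calculated value and counts as a hit. The bond that H2 is leaving shows C2-H2 measuring 1.29 Å. Between the two carbon atoms the structure has C6-C2 measuring 2.27 Å. For this contact, the forecast of 2.20 Å for C6-C2 is 0.07 Å shorter than the calculated value and counts as a hit. The vibration that carries the system over the top is a single imaginary frequency of 968i cm-1; of the stretching of the three forming and breaking bonds in the imaginary mode, C7-H2 makes up 49%, and of the stretching of the three forming and breaking bonds in the imaginary mode, C2-H2 makes up 48%.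

Lengths tell only part of how far a bond has come, and bond orders add to them. A word on definitions: the bond orders are of Wiberg's kind, in the IAO basis and the charges are IAO charges, at B3LYP-D3(BJ)/def2-SVP. Counted that way, C7-H2 has made 39% of its change in bond order at the transition state, and C2-H2 has made 39% of its change in bond order. C7-H2 is thus less far along than the largely made bond that the forecaster expected. For the carbon-carbon bond, C6-C2 has made 30% of its change in bond order. Over all of them, the three forming and breaking bonds have made 36% of their change in bond order on average. As to where the saddle point lies along the path, the blind forecast that the transition state would be central does not hold: this is an early transition state.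

Last comes the height. The convention is this: the level is ωB97M-V/def2-TZVP//B3LYP-D3(BJ)/def2-SVP in the gas phase and the energies are given in electronic energy, unless something else is named; a barrier is counted from the separated molecules. Splitting the energy at the saddle point into parts, bending the first molecule costs an electronic distortion energy of partner A of 19.6 kcal/mol at B3LYP-D3(BJ)/def2-SVP in the gas phase. The second molecule needs an electronic distortion energy of partner B of 18.3 kcal/mol at B3LYP-D3(BJ)/def2-SVP in the gas phase. Against these stands an electronic interaction energy of -30.7 kcal/mol between the two distorted partners at the transition state at B3LYP-D3(BJ)/def2-SVP in the gas phase. The geometry level itself yields a barrier of 7.1 kcal/mol in electronic energy above the separated molecules at B3LYP-D3(BJ)/def2-SVP in the gas phase. A second functional on the same geometries returns a barrier of 11.2 kcal/mol in electronic energy above the separated molecules at M06-2X/def2-TZVP//B3LYP-D3(BJ)/def2-SVP in the gas phase. The reference value for this step is a barrier of 10.7 kcal/mol in electronic energy above the separated molecules at ωB97M-V/def2-TZVP//B3LYP-D3(BJ)/def2-SVP in the gas phase. The blind forecast of 32.0 kcal/mol for the barrier in electronic energy above the separated molecules at ωB97M-V/def2-TZVP//B3LYP-D3(BJ)/def2-SVP in the gas phase lies 21.3 kcal/mol over the calculated value.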